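In `N#C/[CH:1]=[CH:2]\[CH:9]=[CH2:3].N#C[C:4]#[CH:5]>>N#C[C@H:1]1[CH:2]=[CH:9][CH2:3][CH:5]=[C:4]1C#N` the bonds to make are C3-C5 and C1-C4, and no bond breaks outright. As drawn, from left to right, this step is a Diels-Alder reaction with an alkyne as the dienophile. The diene is `[CH2:3]=[CH:9]/[CH:2]=[CH:1]\C#N`, a chain of four carbons running C1, C2, C9, C3. Its two double bonds are C1-C2 and C3-C9, joined through the single bond C2-C9. C3 is the unsubstituted methylene end. C1 is the other end: it carries one hydrogen and a cyano group, and that cyano group is drawn cis to C9 across the C1-C2 double bond. The dienophile is `[CH:5]#[C:4]C#N`, a terminal alkyne: C5 bears one hydrogen and C4 bears a cyano group. The labels pair the ends like this: C3 bonds to C5, and C1 bonds to C4, which puts the two cyano-bearing carbons next to each other. At the saddle point the reacting atoms form a ring of six atoms. Besides the two new bonds, four bonds change order. C1-C2 drops to a single bond. C3-C9 drops to a single bond. C2-C9 rises to a double bond. C4-C5 drops to a double bond. The product `N#C[C:4]1=[CH:5][CH2:3][CH:9]=[CH:2][C@@H:1]1C#N` is a six-membered carbocycle with C2-C9 and C4-C5 as its ring double bonds. C1 is now a stereocentre, drawn as one enantiomer, with its hydrogen, its cyano group and the new bond to C4. On geometries from B3LYP-D3(BJ)/def2-SVP throughout: electronic energies in the gas phase, with barriers from the separated molecules. At M06-2X/def2-TZVP this step's barrier is 23.5 kcal/mol, at ωB97M-V/def2-TZVP 24.2 kcal/mol: a move by +0.7 kcal/mol. Over 78 steps of the class, computed alike, that change has a median of +0.1 kcal/mol; its middle eight tenths run from -0.5 kcal/mol to +0.7 kcal/mol: this step lies at the upper edge of that span. A small median move, +0.1 kcal/mol: what counts on a next step of this class computed alike is the allowance, 0.6 kcal/mol around the barrier at M06-2X/def2-TZVP with the median added: it held in eight of ten or more of these steps. On this step itself 23.5 kcal/mol with the median added gives 23.6 kcal/mol, 0.6 kcal/mol from the 24.2 kcal/mol at ωB97M-V/def2-TZVP: within that allowance; without the median added the miss is 0.7 kcal/mol; this step is itself among the 78 steps counted.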